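In `COCc1cccc[n:3]1` the ring nitrogen N3 carries no substituent of its own, and the ring carbon next to it bears a methoxymethyl group. In `C=C[CH2:5][Br:7]` the methylene carbon C5 bears the bromine Br7 and a vinyl group. The reaction as drawn is `COCc1cccc[n:3]1.C=C[CH2:5][Br:7]>>C=C[CH2:5][n+:3]1ccccc1COC.[Br-:7]`. The N3-C5 bond forms and the C5-Br7 bond breaks, and two neutral molecules become a cation and a bromide anion. As drawn, from left to right, this step is a Menshutkin-type alkylation of an azine at nitrogen by an alkyl halide.

From the structures the forecaster reasoned that the double bond next to C5 would delocalize the positive charge building at that carbon. It reasoned that bromide should be a good leaving group. The forecaster expected the methoxymethyl group to reduce the nucleophilicity of N3 through its ether oxygen. It also expected that group to hinder the approaching allyl fragment, since it stands beside the attacking nitrogen. The forecaster assumed pyridine with allyl bromide as a baseline. It expected a barrier above that baseline and a step that releases energy, though less than the baseline does.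

How high is the climb from the two separated reactants? One saddle point carries several barriers, each correct for its own kind of energy, zero, level and medium. Energies are given in electronic energy at ωB97M-V/def2-TZVP//B3LYP-D3(BJ)/ma-def2-SVP (with p functions on hydrogen) in a conductor-like polarizable continuum model of acetonitrile, unless something else is named, and a barrier is counted from the separated molecules; the geometries were optimised in that medium too. The calculation puts the step at a barrier in electronic energy above the separated molecules at ωB97M-V/def2-TZVP//B3LYP-D3(BJ)/ma-def2-SVP (with p functions on hydrogen) in a conductor-like polarizable continuum model of acetonitrile that comes to 15.1 kcal/mol. The blind forecast of 23.0 kcal/mol for the barrier in electronic energy above the separated molecules at ωB97M-V/def2-TZVP//B3LYP-D3(BJ)/ma-def2-SVP (with p functions on hydrogen) in a conductor-like polarizable continuum model of acetonitrile lies 7.9 kcal/mol over the calculated value.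

The kinds of energy can now be taken in turn. Zero-point energy comes first, with a barrier in electronic energy with zero-point energy above the separated molecules at ωB97M-V/def2-TZVP//B3LYP-D3(BJ)/ma-def2-SVP (with p functions on hydrogen) in a conductor-like polarizable continuum model of acetonitrile that comes to 15.5 kcal/mol. Enthalpy comes next, with a barrier in enthalpy above the separated molecules at ωB97M-V/def2-TZVP//B3LYP-D3(BJ)/ma-def2-SVP (with p functions on hydrogen) in a conductor-like polarizable continuum model of acetonitrile that comes to 15.8 kcal/mol. Free energy then brings a barrier in free energy (harmonic, 1 atm) above the separated molecules at ωB97M-V/def2-TZVP//B3LYP-D3(BJ)/ma-def2-SVP (with p functions on hydrogen) in a conductor-like polarizable continuum model of acetonitrile that comes to 26.3 kcal/mol. Treating the low modes differently yields a barrier in free energy (low modes after Grimme, 1 atm) above the separated molecules at ωB97M-V/def2-TZVP//B3LYP-D3(BJ)/ma-def2-SVP (with p functions on hydrogen) in a conductor-like polarizable continuum model of acetonitrile that comes to 27.9 kcal/mol. The standard state of a free energy for a dissolved species is the reference condition, a stated pressure or a stated concentration, at which that species is counted. Changing that reference alone yields a barrier in free energy (harmonic, 1 M) above the separated molecules at ωB97M-V/def2-TZVP//B3LYP-D3(BJ)/ma-def2-SVP (with p functions on hydrogen) in a conductor-like polarizable continuum model of acetonitrile that comes to 24.5 kcal/mol. With both changes in place the calculation arrives at a barrier in free energy (low modes after Grimme, 1 M) above the separated molecules at ωB97M-V/def2-TZVP//B3LYP-D3(BJ)/ma-def2-SVP (with p functions on hydrogen) in a conductor-like polarizable continuum model of acetonitrile that comes to 26.0 kcal/mol.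

The geometries stay fixed for the next comparison, and only the electronic method applied to them is exchanged. With the saddle point and the minima on both sides kept as optimised at B3LYP-D3(BJ)/ma-def2-SVP (with p functions on hydrogen), the barrier in electronic energy above the separated molecules in a conductor-like polarizable continuum model of acetonitrile comes to 7.4 kcal/mol at B3LYP-D3(BJ)/ma-def2-SVP (with p functions on hydrogen), 8.8 kcal/mol at B3LYP-D3(BJ)/def2-TZVP, 12.7 kcal/mol at PBE0-D3(BJ)/def2-TZVP, 14.6 kcal/mol at ωB97X-D/def2-TZVP and 15.1 kcal/mol at ωB97M-V/def2-TZVP.

The last comparison concerns the continuum itself, again on unchanged geometries. Going from the gas phase to a conductor-like polarizable continuum model of acetonitrile at B3LYP-D3(BJ)/ma-def2-SVP (with p functions on hydrogen), both on the geometries optimised in a conductor-like polarizable continuum model of acetonitrile, in electronic energy, lowers the barrier, counted from the separated molecules, by 7.7 kcal/mol. Likewise, going from the gas phase to a conductor-like polarizable continuum model of dichloromethane at B3LYP-D3(BJ)/ma-def2-SVP (with p functions on hydrogen), both on the geometries optimised in a conductor-like polarizable continuum model of acetonitrile, in electronic energy, lowers the barrier, counted from the separated molecules, by 6.8 kcal/mol. In the same way, going from the gas phase to a conductor-like polarizable continuum model of water at B3LYP-D3(BJ)/ma-def2-SVP (with p functions on hydrogen), both on the geometries optimised in a conductor-like polarizable continuum model of acetonitrile, in electronic energy, lowers the barrier, counted from the separated molecules, by 7.9 kcal/mol.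

What remains is where the step leads, with a pair of ions on the product side. The path ends with a -17.7 kcal/mol reaction energy in electronic energy between the minima at the two ends of the path at ωB97M-V/def2-TZVP//B3LYP-D3(BJ)/ma-def2-SVP (with p functions on hydrogen) in a conductor-like polarizable continuum model of acetonitrile. The geometry's own level has a -20.6 kcal/mol reaction energy in electronic energy between the minima at the two ends of the path at B3LYP-D3(BJ)/ma-def2-SVP (with p functions on hydrogen) in a conductor-like polarizable continuum model of acetonitrile. The calculation also has a -15.1 kcal/mol reaction energy in electronic energy between the separate, relaxed molecules of the two sides at ωB97M-V/def2-TZVP//B3LYP-D3(BJ)/ma-def2-SVP (with p functions on hydrogen) in a conductor-like polarizable continuum model of acetonitrile. As to where the step lands, the blind forecast of -9.0 kcal/mol for the reaction energy in electronic energy between the separate, relaxed molecules of the two sides at ωB97M-V/def2-TZVP//B3LYP-D3(BJ)/ma-def2-SVP (with p functions on hydrogen) in a conductor-like polarizable continuum model of acetonitrile lies 6.1 kcal/mol over the calculated value.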